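The bonds to be made and broken are those of `O=[C:3]([CH:2]=[N+:1]=[N-:8])[CH2:9]C1CC1>>[N:8]#[N:1].O=[C:3]=[CH:2][CH2:9]C1CC1`. As drawn, from left to right, this step is a Wolff rearrangement. One bond forms, C9-C2, and two break, C9-C3 and C2-N1.

What is the reactant? It is a diazo ketone, one molecule with the carbonyl carbon C3 at its centre. C3 carries the oxygen by a double bond and has single bonds to C2 and C9. C2 bears one hydrogen and is joined by a double bond to N1. N1 carries the formal positive charge, and N8, at the end of the chain, carries the formal negative charge. C9 is a methylene carbon with two hydrogens and a cyclopropyl group, a three-membered ring of carbon atoms.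

What happens at the nitrogen end? C2-N1 breaks, and N1 and N8 leave as the one molecule `[N:8]#[N:1]`. N1-N8 is drawn double on the left of the arrow and triple on the right, and the two formal charges are absent from the right-hand side.

What happens among the carbons? C9 is bonded to C3 on the left of the arrow and to C2 on the right, and it keeps its two hydrogens and the cyclopropyl group. C3-C2 rises to a double bond. The new molecule `O=[C:3]=[CH:2][CH2:9]C1CC1` is a ketene: C3 now bears two double bonds, one to the oxygen and one to C2, and C2 bears its hydrogen and C9. The three-membered ring is drawn on C9 on both sides of the arrow.

Both barriers count from the reactant at its lowest located minimum, at B3LYP-D3(BJ)/def2-SVP in the gas phase, with geometries and harmonic frequencies of that level; in this class one molecule passes through the saddle point. Added here is the change in zero-point energy, the energy that a molecule's vibrations keep even at absolute zero. In electronic energy 43.2 kcal/mol, with zero-point energy 39.7 kcal/mol: this reaction's correction comes to -3.5 kcal/mol. Over 104 counted reactions of the class: a median of -3.6 kcal/mol, -3.9 kcal/mol to -3.3 kcal/mol for four in five. Among these reactions a correction of -3.6 kcal/mol brought the electronic barrier to the one with zero-point energy, within a margin of 0.3 kcal/mol, in at least four cases in five. Here: 43.2 kcal/mol less 3.6 kcal/mol leaves 39.6 kcal/mol, against 39.7 kcal/mol computed: 0.1 kcal/mol apart, inside the margin. With the geometries unchanged, a better level, ωB97M-V/def2-TZVP, gives this step an electronic barrier of 33.2 kcal/mol.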